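Question: for the ring closure `CC(=O)[C:4](C)=[N+:9]=[N-:8].FC(F)(F)[C:3]#[CH:7]>>CC(=O)[C@:4]1(C)[N:9]=[N:8][C:3](C(F)(F)F)=[CH:7]1`, how high is the barrier, how long are the two forming bonds at the transition state, and where on the path does that transition state lie?

The forecaster reasoned that the diazo carbon C4 would be the nucleophilic end of the three-atom unit. It thought that the trifluoromethyl group on C3 should pull electron density out of the triple bond. The unsubstituted end C7 was thought to be the carbon that should invite a nucleophile. From this the forecaster expected the carbon-carbon contact to be the tighter of the two at the transition state, and it expected the nitrogen-carbon contact to be noticeably longer. On the height of the barrier, the forecaster argued that the acetyl group on C4 should take density from the attacking carbon and slow it. It thought that the same group would also steady the shifting charge. The forecaster judged that the methyl group on C4 would add some resistance at the new carbon-carbon bond. The forecaster concluded that the barrier should fall in the middle of the range for additions of this kind. On the position, the forecaster reasoned that a strongly bonded ring would release considerable energy, so that the transition state should come early and both new bonds should still be long there.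

Now the structures as drawn, then the calculation. To fix the names, partner A is `CC(=O)[C:4](C)=[N+:9]=[N-:8]`, which bears C4, N8 and N9, and partner B is `[CH:7]#[C:3]C(F)(F)F`, which bears C3 and C7. Two bonds form, C4-C7 and N8-C3, and the product is a ring of five atoms in which C4 carries both the acetyl and the methyl group and C3 carries the trifluoromethyl group. At the saddle point the reacting atoms form a ring of five atoms, with the acetyl carbonyl group in the s-trans arrangement relative to the C4-N9 bond, and the path runs in one stage.

The geometry comes before the energy. The optimised saddle point has C4-C7 at 2.21 Å at the transition state. On that carbon-carbon distance, the forecast of 2.20 Å for C4-C7 came out 0.01 Å too short, which counts as a hit. For reference, the finished ring shows C4-C7 at 1.50 Å at the product end of the path. The other contact of the saddle point is N8-C3 at 2.28 Å at the transition state. The forecast of 2.50 Å for N8-C3 came out 0.22 Å too long. In the ring this bond ends as N8-C3 at 1.42 Å at the product end of the path.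

The next question is how charge moves between the two molecules. One convention is needed here: charges are IAO charges and bond orders are Wiberg bond orders in the IAO basis, at B3LYP-D3(BJ)/def2-SVP. The frontier orbitals of the separate molecules set the scene: the gap from the HOMO of partner B to the LUMO of partner A at B3LYP-D3(BJ)/def2-SVP, 6.9 eV, is larger than the gap from the HOMO of partner A to the LUMO of partner B at B3LYP-D3(BJ)/def2-SVP, 6.1 eV. At the saddle point partner A has given up 0.14 e of charge at the transition state, and partner B has taken up 0.14 e of charge at the transition state. On the attacking carbon the calculation finds a charge of -0.11 e on C4 at the reactant end of the path and a charge of 0.00 e on C4 at the transition state. Its counterpart on partner B carries a charge of -0.11 e on C7 at the reactant end of the path and a charge of -0.18 e on C7 at the transition state.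

The energy follows, and its convention is this: unless something else is named, an energy here is an electronic energy with zero-point energy at PBE0-D3(BJ)/def2-TZVP on geometries from B3LYP-D3(BJ)/def2-SVP in the gas phase, and a barrier is counted from the separated molecules. The whole change from the two molecules to the ring comes with a reaction energy of -50.2 kcal/mol in electronic energy with zero-point energy between the separate, relaxed molecules of the two sides at PBE0-D3(BJ)/def2-TZVP//B3LYP-D3(BJ)/def2-SVP in the gas phase. The climb to the saddle point comes out as a barrier of 11.5 kcal/mol in electronic energy with zero-point energy above the separated molecules at PBE0-D3(BJ)/def2-TZVP//B3LYP-D3(BJ)/def2-SVP in the gas phase. Against that value, the blind forecast of 19.0 kcal/mol for the barrier in electronic energy with zero-point energy above the separated molecules at PBE0-D3(BJ)/def2-TZVP//B3LYP-D3(BJ)/def2-SVP in the gas phase came out 7.5 kcal/mol too high.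

What remains is how far the bonding has come at the saddle point. The bond orders there are a C4-C7 bond order of 0.31 at the transition state and an N8-C3 bond order of 0.26. Within the old frameworks the computed values are a C4-N9 bond order of 1.25, an N9-N8 bond order of 2.30 and a C7-C3 bond order of 2.53. In terms of progress, C4-C7 has covered 31% of the way to its product bond order, while N8-C3 has covered 23% of the way to its product bond order. On average the two forming bonds stand at 27% of their change in bond order. As to the place of the saddle point on the path, the blind forecast that the transition state would be early holds: the transition state is early.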